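For the step `CC[N-:2]/[N+:4](C)=[N:8]/C.COC(=O)[CH:3]=[CH2:1]>>CC[N:2]1[N:4](C)[N:8](C)[C@@H:3](C(=O)OC)[CH2:1]1`, which bonds must be made and broken, what sits at the reacting atoms, and what does the barrier of this step say for a next step of its class?

The step drawn here, read from left to right, is a 1,3-dipolar cycloaddition of an azimine to an alkene.

Two bonds have to be made: N8-C3 and N2-C1. No bond breaks as drawn. N8-N4 drops to a single bond, and C3-C1 drops to a single bond.

The azimine `CC[N-:2]/[N+:4](C)=[N:8]/C` is an open chain of three nitrogen atoms, N2, N4 and N8. N2, at one end of the chain, carries an ethyl group and the formal negative charge. N4, the middle atom, carries a methyl group and the formal positive charge. N8, at the other end, carries a methyl group and is drawn with a double bond to N4.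

The alkene `COC(=O)[CH:3]=[CH2:1]` is methyl acrylate. C1 is its methylene end, with two hydrogens. C3 bears one hydrogen and the ester group, a methyl ester joined to C3 through its carbonyl carbon. The ester group itself takes no part in the bond changes.

The ends of the azimine chain meet the ends of the alkene: N8 is joined to C3, the carbon with the ester group, and N2 is joined to C1, the methylene end. At the transition state the reacting atoms form a ring of five atoms, and its shape is exo, with the ester's carbonyl group s-cis to the C3-C1 double bond.

The product `CC[N:2]1[N:4](C)[N:8](C)[C@@H:3](C(=O)OC)[CH2:1]1` holds a new saturated ring of five atoms, with three nitrogens in a row and two carbons. The formal charges are gone: N2, N4 and N8 are neutral as drawn, each with three single bonds. C3 is now a stereocentre, bearing the ester group and one hydrogen, and C1 is a methylene group between N2 and C3.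

Electronic energies in the gas phase, barriers from the separated molecules; both levels on geometries from B3LYP-D3(BJ)/def2-SVP.

This step's barrier reads 11.8 kcal/mol at M06-2X/def2-TZVP and 11.8 kcal/mol at ωB97M-V/def2-TZVP, a move by 0.0 kcal/mol.

Among the 162 steps of its class computed alike the median move is -0.6 kcal/mol; between -1.4 kcal/mol and +0.2 kcal/mol lie eight of ten: this step lies inside that span.

The barrier at M06-2X/def2-TZVP with the class's median added came within 0.8 kcal/mol of the barrier at ωB97M-V/def2-TZVP in eight of ten or more of these steps: allow for as much on a next step of the class.

For this step the sum is 11.2 kcal/mol and the barrier at ωB97M-V/def2-TZVP 11.8 kcal/mol: 0.6 kcal/mol apart, within the allowance; with nothing added the two barriers lie 0.0 kcal/mol apart; this step is one of the 162 steps counted.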